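The bonds to make and to break are named by the labels of `C1COC([C:9](C2OCCO2)=[CH:2][CH2:5][N:4]=[N+:3]=[N-:7])O1>>C1COC([C:9](C2OCCO2)([N:7]=[N+:3]=[N-:4])[CH:2]=[CH2:5])O1`: N7-C9 forms and N4-C5 breaks.

The step drawn here, read from left to right, is a [3,3]-sigmatropic shift of an allylic azide (Winstein rearrangement).

What is the molecule on the left? It is `[N-:7]=[N+:3]=[N:4][CH2:5][CH:2]=[C:9](C1OCCO1)C1OCCO1`, built on a chain of three carbons, C9, C2 and C5, with a double bond between C9 and C2. C5 is a methylene carbon and carries the azide group through N4. That group runs N4, N3, N7 and ends in N7, which bears the formal negative charge. C2 carries one hydrogen.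

What sits on C9? C9 carries no hydrogen. Its two remaining bonds go to two identical five-membered rings, each made of three carbons and two oxygens. Each ring is joined to C9 through the carbon that stands between its two oxygens.

What is the molecule on the right? It is `[CH2:5]=[CH:2][C:9]([N:7]=[N+:3]=[N-:4])(C1OCCO1)C1OCCO1`. C9 has four single bonds here: to N7, to C2 and to one carbon of each ring. C2 and C5 make up a vinyl group on C9, and C5 is its terminal methylene carbon.

Which other bonds of the carbon chain differ as drawn? C5-C2 rises to a double bond, and C2-C9 drops to a single bond.

Which end of the azide group is bound on the right? The bound end is N7, and N4 is now the terminal atom. The formal negative charge stands on N4.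

Electronic energies in the gas phase are used throughout; by reaction energy is meant the difference between the reactant and the product, each at its lowest located minimum; the geometries come from B3LYP-D3(BJ)/def2-SVP and stay the same at both levels. This step's reaction energy is -1.4 kcal/mol at M06-2X/def2-TZVP and -1.8 kcal/mol at ωB97M-V/def2-TZVP: the reaction energy shifts by -0.4 kcal/mol. Within the class, over 108 counted steps, the median shift is -0.7 kcal/mol and eight of ten fall between -1.0 kcal/mol and -0.1 kcal/mol; this step is among those counted and lies inside that span. With a further step of this class in hand, the class's rule gives its reaction energy at ωB97M-V/def2-TZVP as the one at M06-2X/def2-TZVP less 0.7 kcal/mol; the margin is 0.6 kcal/mol, that span's farthest reach from its median; the margin tells how well the one level can stand in for the other in this class, not how accurate either is. Worked on this step, -1.4 kcal/mol less 0.7 kcal/mol makes -2.1 kcal/mol, where ωB97M-V/def2-TZVP gives -1.8 kcal/mol, a gap of 0.3 kcal/mol, inside the margin.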